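Look at the bonds in `C/[N:6]=[N+:4](\C)[N-:7]C.N#CC[CH:5]=[CH2:9]>>C[N:6]1[N:4](C)[N:7](C)[C@@H:5](CC#N)[CH2:9]1`: N6-C9 and N7-C5 have to be made, and the double bonds N6-N4 and C9-C5 have to give way to single bonds. As drawn, from left to right, this step is a 1,3-dipolar cycloaddition of an azimine to an alkene.

The left-hand molecule, `C/[N:6]=[N+:4](\C)[N-:7]C`, is a chain of three nitrogens. N6 is joined to N4 by a double bond, and N4 is joined to N7 by a single bond. N4 carries the formal positive charge and N7 the formal negative charge. Each of the three nitrogens carries one methyl group, so the two chain ends N6 and N7 are substituted, and so is the middle atom N4.

The right-hand molecule, `[CH2:9]=[CH:5]CC#N`, is a terminal alkene with its double bond between C5 and C9. C9 is a methylene end with two hydrogens and no other group. C5 has one hydrogen and a cyanomethyl group, so a methylene carbon stands between C5 and the cyano group, and the cyano group is attached to neither alkene carbon directly.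

The two molecules are joined at their ends. N6 ends up bonded to C9, the methylene end, and N7 ends up bonded to C5, the carbon with the side chain. Two bonds form in this way, and N4 stays in the middle between N6 and N7. N4-N7 is drawn as a single bond on both sides of the arrow.

The product, `C[N:6]1[CH2:9][C@H:5](CC#N)[N:7](C)[N:4]1C`, is a saturated ring of three nitrogens and two carbons, running N4, N6, C9, C5, N7 and back to N4. The drawing shows all three nitrogens neutral, and each still has its methyl group. C5 is now a stereocentre as drawn, with the cyanomethyl group and a hydrogen on it. C9 is a ring methylene between N6 and C5.

At the saddle point the reacting atoms form a ring of five atoms, and the transition state is endo.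

Energies are electronic, at B3LYP-D3(BJ)/def2-SVP in the gas phase, counted from the complex of the two partners; how far a bond has come means the share made of its change in Wiberg bond order between the path's two ends. This step's barrier is 21.2 kcal/mol and its reaction energy -21.5 kcal/mol. The saddle point has N6-C9 at 2.05 Å (bond order 0.46) and N7-C5 at 2.13 Å (bond order 0.41). On the mean the two forming bonds have come 44% of their way at the saddle point; the 212 steps of its class computed alike show a median of 38%, eight of ten between 34% and 42%: this step lies over the upper end of that span. These steps split at their median reaction energy, -29.1 kcal/mol: the more downhill half has its saddle points at a median of 37%, the other half at 39%: in this class the bonds have come less far at the saddle points of the more downhill steps; this step is of the less downhill half. Three classes, computed alike and ordered by their median reaction energies, each with that median and, behind it, the median of how far the bonds have come at its saddle points: 383 steps of the kind a 1,3-dipolar cycloaddition of an azimine to an alkyne: -50.3 kcal/mol, 30%; this step's own class, 212 steps: -29.1 kcal/mol, 38%; 72 steps of the kind a [2,3]-sigmatropic rearrangement of a propargylic sulfenate to an allenyl sulfoxide: +4.1 kcal/mol, 50%. In this step's class the bonds have come within 4 points of the class's median in eight of ten or more of the steps: so much to allow for on a next step of the class; less far the more downhill that next step is. At the more reliable ωB97M-V/def2-TZVP the median reaction energy for the [2,3]-sigmatropic rearrangement of a propargylic sulfenate to an allenyl sulfoxide would be about -4 kcal/mol in place of +4.1 kcal/mol, so over half of the steps counted for it are downhill, not uphill.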